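Question: how high is the barrier of this step, and how does that number vary with the kind of energy and the level of theory?

In `CS(=O)(=O)/[CH:8]=[CH:6]/[CH:1]=[CH2:9].N#C[C:7](C#N)=[CH2:4]>>CS(=O)(=O)[C@H:8]1[CH:6]=[CH:1][CH2:9][CH2:4][C:7]1(C#N)C#N`, C8 carries a methylsulfonyl group and C9 is the bare methylene end of the same four-carbon chain, while C7 carries two cyano groups and C4 is a methylene end. Two new bonds form, C9-C4 and C8-C7, and the product holds a ring of six atoms. C1-C6 rises to a double bond, while C9-C1, C6-C8 and C4-C7 each drop to a single bond.

As drawn, from left to right, this step is a Diels-Alder reaction.

The forecaster reasoned that both molecules were poor in electrons. It argued that no strong donor-acceptor match would narrow the frontier-orbital gap. It expected the sulfonyl and cyano groups on neighbouring C8 and C7 to add a cost at the transition state. It therefore expected a raised barrier. The forecaster reasoned that turning two pi bonds into two sigma bonds should release much energy. It expected the neighbouring groups and the lost conjugation of the cyano groups to temper that release.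

How high is the barrier in the calculation? Energies are given in electronic energy at ωB97M-V/def2-TZVP//B3LYP-D3(BJ)/def2-SVP in the gas phase and a barrier is counted from the separated molecules, unless something else is named. On that footing the calculation gives a barrier that comes to 16.0 kcal/mol above the separated molecules, in electronic energy at ωB97M-V/def2-TZVP//B3LYP-D3(BJ)/def2-SVP in the gas phase. The blind forecast of 18.0 kcal/mol for the barrier in electronic energy above the separated molecules at ωB97M-V/def2-TZVP//B3LYP-D3(BJ)/def2-SVP in the gas phase lies 2.0 kcal/mol over the calculated value and counts as a hit.

The next kind of energy brings a barrier that comes to 17.8 kcal/mol above the separated molecules, in electronic energy with zero-point energy at ωB97M-V/def2-TZVP//B3LYP-D3(BJ)/def2-SVP in the gas phase. Enthalpy stands beside it, as a barrier that comes to 17.1 kcal/mol above the separated molecules, in enthalpy at ωB97M-V/def2-TZVP//B3LYP-D3(BJ)/def2-SVP in the gas phase. The step to free energy yields a barrier that comes to 30.9 kcal/mol above the separated molecules, in free energy (harmonic, 1 atm) at ωB97M-V/def2-TZVP//B3LYP-D3(BJ)/def2-SVP in the gas phase. The treatment after Grimme gives each vibration an entropy between that of a harmonic oscillator and that of a free rotor, closer to the rotor the softer the vibration, while zero-point energy and enthalpy stay harmonic. That treatment yields a barrier that comes to 31.6 kcal/mol above the separated molecules, in free energy (low modes after Grimme, 1 atm) at ωB97M-V/def2-TZVP//B3LYP-D3(BJ)/def2-SVP in the gas phase. The other standard state then gives a barrier that comes to 29.0 kcal/mol above the separated molecules, in free energy (harmonic, 1 M) at ωB97M-V/def2-TZVP//B3LYP-D3(BJ)/def2-SVP in the gas phase, and with the Grimme treatment it gives a barrier that comes to 29.7 kcal/mol above the separated molecules, in free energy (low modes after Grimme, 1 M) at ωB97M-V/def2-TZVP//B3LYP-D3(BJ)/def2-SVP in the gas phase.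

The level of theory is the remaining question. One set of structures, the saddle point and the minima on both sides as optimised at B3LYP-D3(BJ)/def2-SVP, gives a barrier in electronic energy above the separated molecules in the gas phase of 6.6 kcal/mol at B3LYP-D3(BJ)/def2-SVP, 11.3 kcal/mol at M06-2X/6-31G(d), 8.0 kcal/mol at PBE0-D3(BJ)/def2-TZVP, 13.0 kcal/mol at ωB97X-D/6-311+G(d,p) and 16.0 kcal/mol at ωB97M-V/def2-TZVP. Three of these levels can be set against the level of the geometries, one at a time. With B3LYP-D3(BJ)/def2-SVP as the reference, PBE0-D3(BJ)/def2-TZVP//B3LYP-D3(BJ)/def2-SVP gives a barrier, counted from the separated molecules, that is 1.4 kcal/mol higher, in electronic energy in the gas phase. In the same way, with B3LYP-D3(BJ)/def2-SVP as the reference, M06-2X/6-31G(d)//B3LYP-D3(BJ)/def2-SVP gives a barrier, counted from the separated molecules, that is 4.7 kcal/mol higher, in electronic energy in the gas phase. Likewise, with B3LYP-D3(BJ)/def2-SVP as the reference, ωB97X-D/6-311+G(d,p)//B3LYP-D3(BJ)/def2-SVP gives a barrier, counted from the separated molecules, that is 6.4 kcal/mol higher, in electronic energy in the gas phase.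

Where does the step lead? The path has a reaction energy of -41.7 kcal/mol between the minima at the two ends of the path, in electronic energy at ωB97M-V/def2-TZVP//B3LYP-D3(BJ)/def2-SVP in the gas phase. Beside it stands a reaction energy of -40.6 kcal/mol between the minima at the two ends of the path, in electronic energy at B3LYP-D3(BJ)/def2-SVP in the gas phase. The step also has a reaction energy of -43.8 kcal/mol between the separate, relaxed molecules of the two sides, in electronic energy at ωB97M-V/def2-TZVP//B3LYP-D3(BJ)/def2-SVP in the gas phase. The blind forecast of -40.0 kcal/mol for the reaction energy in electronic energy between the separate, relaxed molecules of the two sides at ωB97M-V/def2-TZVP//B3LYP-D3(BJ)/def2-SVP in the gas phase lies 3.8 kcal/mol over the calculated value.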